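The ring of atoms in which the bonds change has five members at the saddle point, and all five can be picked out of the reaction as drawn: `COC(=O)[C:7](C)=[N+:3]=[N-:8].c1coc([C:2]#[N:6])n1>>COC(=O)[C@:7]1(C)[N:3]=[N:8][N:6]=[C:2]1c1ncco1`.

The step drawn here, read from left to right, is a 1,3-dipolar cycloaddition of a diazo compound to a nitrile.

Which atoms make up that ring? Three come from the diazo compound: C7, N3 and N8, a chain with N3 in the middle and N8 at its end. Two come from the nitrile: C2 and N6.

What are the two molecules? The diazo compound `COC(=O)[C:7](C)=[N+:3]=[N-:8]` has C7 double-bonded to N3 and N3 double-bonded to N8. N3 carries a formal positive charge and N8 a formal negative one. The nitrile `[N:6]#[C:2]c1ncco1` has C2 triple-bonded to N6, and C2 is attached to an oxazole, a five-membered aromatic-drawn ring of three carbons, one nitrogen and one oxygen.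

Which bonds are new? Two bonds form in this step. C7-C2 forms between the carbon of the diazo unit and the nitrile carbon, and N8-N6 forms between the end nitrogen of the diazo unit and the nitrile nitrogen. No bond breaks; the other changes are changes of bond order.

What becomes of the bonds already there? C7-N3 drops to a single bond. C2-N6 drops to a double bond, from the triple bond of the nitrile. N3 and N8 are joined by a double bond on both sides of the arrow as drawn, and their formal charges are gone in the product.

What sits on the reacting atoms? C7 carries a methyl group and the ester group, attached through its carbonyl carbon, and it bears no hydrogen. C2 carries the oxazole ring, attached through the ring carbon that stands between the ring oxygen and the ring nitrogen. N8 and N6 carry no substituent at all.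

What comes out? The product `COC(=O)[C@:7]1(C)[N:3]=[N:8][N:6]=[C:2]1c1ncco1` is a five-membered ring of C7, N3, N8, N6 and C2, with its three nitrogens in a row. C7 now has four different neighbours: the methyl group, the ester group, N3 and C2. It is drawn as a stereocentre with one configuration. The ester group and the oxazole ring stand unchanged on C7 and C2.

Counted from the complex of the two partners, the energies are electronic, at B3LYP-D3(BJ)/def2-SVP in the gas phase; how far a bond has come is measured by the share made of its change in Wiberg bond order from end to end of the path. The step has a barrier of 25.3 kcal/mol and a reaction energy of -1.7 kcal/mol. The saddle point has C7-C2 at 2.01 Å (bond order 0.44) and N8-N6 at 2.23 Å (bond order 0.30).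

The 53 steps of its class, computed alike, have a median of 33% for how far the two forming bonds have come at the saddle point, and eight of ten lie between 28% and 37%; here it is 36% on the mean: this step lies at the upper edge of that span, within a point of its end. Up to a reaction energy of -10.0 kcal/mol, their median, these steps make up the more downhill half, with saddle points at a median of 31%; the other half at 36%: in this class the bonds have come less far at the saddle points of the more downhill steps; this step is of the less downhill half. Its class beside two others computed alike, in the order of their median reaction energies; each gives that median and the median of how far the bonds have come at the saddle points: a 1,3-dipolar cycloaddition of a nitrone to an alkyne, 229 steps: -43.2 kcal/mol, 31%; a concerted [3,3] rearrangement of an O-allylic thiono compound to the S-allylic thiolo compound, 38 steps: -10.3 kcal/mol, 43%; this step's class, 53 steps: -10.0 kcal/mol, 33%.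

In 55 of every 100 steps of this step's class the bond that stands in C7-C2's place is further along at the saddle point than the one in N8-N6's, in 0 the other way round; in 45 the two are level or no call can be made; in this step C7-C2 is the further along. Within 5 points of the median of this step's class: there lie eight of ten or more of its steps, and so much a next step of the class has to allow for; less far the more downhill that next step is.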